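Start with the groups on and next to the reacting atoms, as the drawing gives them: `COC[C:9](=[N:4]\C)/[CH:2]=[C:5](/C)[CH3:8]>>COC/[C:9]([NH:4]C)=[CH:2]/[C:5](C)=[CH2:8]`. Nitrogen N4 carries a methyl group and is double-bonded to C9. C9 carries a methoxymethyl group and is joined to C2, and C2 is double-bonded to C5. What is attached to C5? Two methyl groups, and one of them is C8, the carbon that holds H8. Now count along the chain: C8, C5, C2, C9, N4. H8 stands on one end of that chain, and N4 is the other end.

Compare the two sides of the drawing. H8-N4 forms and H8-C8 breaks. C8-C5 rises to a double bond, and C5-C2 drops to a single bond. C2-C9 rises to a double bond, and C9-N4 drops to a single bond. As drawn, from left to right, this step is a [1,5] sigmatropic shift of hydrogen from a methyl group, cis to the imine carbon and facing the lone pair of nitrogen, to the nitrogen of a 1-azadiene, giving a dienamine.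

The saddle point and the minima on both sides were optimised at B3LYP-D3(BJ)/def2-SVP, and the other levels you are about to meet are single points on those structures. So here are your questions. How high is the barrier to moving H8 across? How far does that number differ from level to level? And where does the product stand against the reactant? Here the level is B3LYP-D3(BJ)/def2-SVP in the gas phase, energies are told in electronic energy and a barrier is measured from the reactant at its lowest located minimum, save where something else is named.

Take the shifts before the barriers themselves, one level at a time. What does the step to the first single point do? In the calculation, from B3LYP-D3(BJ)/def2-SVP to B3LYP/6-31G(d)//B3LYP-D3(BJ)/def2-SVP the barrier, counted from the reactant at its lowest located minimum, rises by 4.2 kcal/mol; both barriers are in electronic energy in the gas phase. And the dispersion term? At B3LYP-D3(BJ)/def2-SVP, in electronic energy, the D3(BJ) dispersion term moves the barrier, counted from the reactant at its lowest located minimum, by 0.4 kcal/mol: the two values count as about the same. Now on to the next name on your list. From B3LYP-D3(BJ)/def2-SVP to PBE0-D3(BJ)/def2-TZVP//B3LYP-D3(BJ)/def2-SVP the barrier, counted from the reactant at its lowest located minimum, moves by 0.1 kcal/mol: the two values count as about the same; both barriers are in electronic energy in the gas phase. One level remains, and you ask it the same thing. From B3LYP-D3(BJ)/def2-SVP to ωB97X-D/6-311+G(d,p)//B3LYP-D3(BJ)/def2-SVP the barrier, counted from the reactant at its lowest located minimum, rises by 3.4 kcal/mol; both barriers are in electronic energy in the gas phase.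

With the shifts in hand, you can turn to the barriers themselves, in the same order of levels. How high is the barrier, then? In the calculation, keeping the structures of the saddle point and of the minima on both sides as B3LYP-D3(BJ)/def2-SVP gave them, the barrier in electronic energy above the reactant at its lowest located minimum in the gas phase is 22.7 kcal/mol at B3LYP-D3(BJ)/def2-SVP, 26.9 kcal/mol at B3LYP/6-31G(d), 23.1 kcal/mol at B3LYP/def2-SVP, 22.6 kcal/mol at PBE0-D3(BJ)/def2-TZVP and 26.1 kcal/mol at ωB97X-D/6-311+G(d,p).

Now the reaction energies, again level by level. For this shift of H8, the calculation has a -0.5 kcal/mol reaction energy in electronic energy between the reactant and the product, each at its lowest located minimum at B3LYP-D3(BJ)/def2-SVP in the gas phase. Then come a 3.9 kcal/mol reaction energy in electronic energy between the reactant and the product, each at its lowest located minimum at B3LYP/6-31G(d)//B3LYP-D3(BJ)/def2-SVP in the gas phase and a 0.0 kcal/mol reaction energy in electronic energy between the reactant and the product, each at its lowest located minimum at B3LYP/def2-SVP//B3LYP-D3(BJ)/def2-SVP in the gas phase. Rounding off the series are a -0.5 kcal/mol reaction energy in electronic energy between the reactant and the product, each at its lowest located minimum at PBE0-D3(BJ)/def2-TZVP//B3LYP-D3(BJ)/def2-SVP in the gas phase and a 0.1 kcal/mol reaction energy in electronic energy between the reactant and the product, each at its lowest located minimum at ωB97X-D/6-311+G(d,p)//B3LYP-D3(BJ)/def2-SVP in the gas phase.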